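What barrier does this ester step have in two kinds of calculation, and what do I allow for on a next step of its kind?

Start with the groups on the reacting atoms in `OC[C:3](OC[CH3:5])=[O:6]>>OC[C@@:3]1([OH:6])OC[CH2:5]1`: C3 is the carbonyl carbon of an ester, with O6 as its carbonyl oxygen, and it carries a hydroxymethyl group and the ester oxygen. What changes in this step is this: a carbon-carbon bond forms, a hydrogen-oxygen bond forms, a carbon-hydrogen bond breaks and a carbon-oxygen double bond becomes a single bond; the class of this step holds steps that start from one molecule, taken from two public data sets and computed anew, that share one pattern of such changes with it. For the class it counts which bonds change and which of them share an atom, nothing else in the molecule; no member has more than 10 non-hydrogen atoms.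

The reactant `[CH3:5]CO[C:3](=[O:6])CO` is the ethyl ester of hydroxyacetic acid. Its ethyl group is joined to the ester oxygen through a methylene carbon, and C5 is the methyl carbon at the end of that group, bearing H5 and two further hydrogens. C3 and C5 thus belong to one chain, linked through the ester oxygen and the methylene carbon. C5-H5 breaks and O6-H5 forms. C5-C3 forms, and C3-O6 drops to a single bond. At the saddle point the reacting atoms C3, O6, H5 and C5 form a ring of four atoms. The product `OC[C@:3]1([OH:6])[CH2:5]CO1` has a new ring of four atoms, made of C3, the ester oxygen, the methylene carbon and C5, and C3 now bears a hydroxyl group, O6 with the former H5, beside the hydroxymethyl group.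

Electronic energies in the gas phase, barriers from the minimum at the reactant end of the path; both levels on geometries from B3LYP-D3(BJ)/def2-SVP. This step's barrier is 97.0 kcal/mol at B3LYP/def2-SVP and 96.2 kcal/mol at B3LYP-D3(BJ)/def2-SVP: it moves by -0.8 kcal/mol. The class's own record, 100 steps computed alike: a median move of -0.5 kcal/mol, eight of ten from -1.4 kcal/mol to 0.0 kcal/mol: this step lies inside that span. A small median move, -0.5 kcal/mol: the allowance is what to mind; the barrier at B3LYP-D3(BJ)/def2-SVP of a next step computed alike is estimated by its barrier at B3LYP/def2-SVP with the class's median added, give or take 0.9 kcal/mol: in the class itself that held for eight of ten or more of the steps. Taken as it is, this step's barrier at B3LYP/def2-SVP misses the one at B3LYP-D3(BJ)/def2-SVP by 0.8 kcal/mol; with the median added it reads 96.5 kcal/mol and misses by 0.3 kcal/mol: within the allowance. This step belongs to the 100 steps counted.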